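`C[C:6]1(C)[O:1][CH:9]=[C:3]1C(=O)C(F)(F)F>>C[C:6](C)=[C:3](C(=O)C(F)(F)F)[CH:9]=[O:1]`

`C[C:6]1(C)[O:1][CH:9]=[C:3]1c1ccco1>>C[C:6](C)=[C:3](c1ccco1)[CH:9]=[O:1]`

One class holds both reactions shown: taken from left to right as drawn, either one is a four-electron ring opening of a 2H-oxete.

The single change between the two structures is the group on C3: a trifluoroacetyl group in the trifluoroacetyl member, a 2-furyl ring in the 2-furyl member. Each left-hand side is a four-membered ring of one oxygen and three carbons, with a carbon-carbon double bond in the ring. Around that ring, O1 is bonded to C9, C9 to C3, C3 to C6 and C6 back to O1; C6 carries two methyl groups and C9 one hydrogen. Each right-hand side is an open chain. In both reactions O1-C6 breaks. O1-C9 rises to a double bond, and C9 is an aldehyde carbon on the right-hand side. C3-C6 rises to a double bond. C9-C3 drops to a single bond. The changed group sits directly on C3, an atom whose bonds change, on the left-hand side and on the right-hand side alike. Its point of attachment is the carbonyl carbon in the trifluoroacetyl member and the ring carbon next to the ring oxygen in the 2-furyl member.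

Right-hand side less left-hand side, taken between the reactant and the product, each at its lowest located minimum: that is either member's reaction energy; lower means more negative or less positive, and a lower member is named only where the two differ by more than 1.0 kcal/mol; only the level changes; the reaction energies stay electronic and in the gas phase; the same structures, those optimised at B3LYP-D3(BJ)/def2-SVP, are used at both levels.

At B3LYP/def2-SVP the reaction energy of the trifluoroacetyl member is -12.3 kcal/mol and that of the 2-furyl member -18.9 kcal/mol; the difference comes to 6.6 kcal/mol, and the lower value belongs to the 2-furyl member.

At B3LYP-D3(BJ)/def2-SVP, -13.3 kcal/mol is computed as the reaction energy of the trifluoroacetyl member, -19.8 kcal/mol as that of the 2-furyl member: the 2-furyl member is lower in reaction energy by 6.5 kcal/mol.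

Run the 2-furyl member's reaction forwards and the trifluoroacetyl member's backwards, on paper: the energy of that exchange is the 2-furyl member's reaction energy less the trifluoroacetyl member's.

Putting B3LYP-D3(BJ)/def2-SVP in place of B3LYP/def2-SVP shifts the trifluoroacetyl member's reaction energy by -1.0 kcal/mol and the 2-furyl member's by -0.9 kcal/mol; with its sign, the difference is -6.6 kcal/mol before and -6.5 kcal/mol after the change, 0.1 kcal/mol apart.

In this class, where 368 pairs of 264 reactions are counted, a reaction energy shifts by 0.6 kcal/mol in the median, a difference by 0.3 kcal/mol (sizes only); eight in ten differences change by 0.6 kcal/mol at most; of 310 pairs with a lower member at B3LYP/def2-SVP, that member is still the lower at B3LYP-D3(BJ)/def2-SVP in 297, the other one in none, and the call is too close in 13; this pair is part of that count.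

On a further pair from this class, the difference at B3LYP/def2-SVP serves as the estimate at B3LYP-D3(BJ)/def2-SVP, to within 0.6 kcal/mol eight times out of ten; in 297 of the 310 ranked pairs the lower member stays the same; one reaction energy alone shifts by 0.6 kcal/mol in the median, at least double the 0.3 kcal/mol of a difference; agreement between the two settings is counted; the accuracy of either level is a separate matter.

This pair's own difference changes by 0.1 kcal/mol between the two settings, within the rule's 0.6 kcal/mol; at B3LYP/def2-SVP as at B3LYP-D3(BJ)/def2-SVP, the lower reaction energy belongs to the 2-furyl member.

How often such an estimate holds was counted on some computed cases of the class; for further cases it may hold less often.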